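Which way round do these two molecules join, and how can we tell?

Let us begin with what is drawn, and look at each reacting atom in turn. In `Cl[C:3]#[N+:7][N-:8]c1ccccc1`, C3 carries a chlorine and N8 carries a phenyl ring, with N7 between them. N7 bears the formal plus charge and N8 the formal minus charge. In `Fc1cccc([C:1]#[CH:4])c1`, C1 and C4 share the triple bond. C1 carries the ring with the fluorine on it, and C4 carries only a hydrogen.

Now look at the two ends of the chain, C3 and N8. Each of them has to bond to one carbon of the triple bond, and there are two ways to pair them. On the substituted carbon at nitrogen path, `Cl[C:3]#[N+:7][N-:8]c1ccccc1.Fc1cccc([C:1]#[CH:4])c1>>Fc1cccc(-[c:1]2[n:8](-c3ccccc3)[n:7][c:3](Cl)[cH:4]2)c1`, the new bonds are C3-C4 and N8-C1. The carbon with the fluorinated ring is then joined to the nitrogen with the phenyl ring. On the substituted carbon at carbon path, `Cl[C:3]#[N+:7][N-:8]c1ccccc1.Fc1cccc([C:1]#[CH:4])c1>>Fc1cccc(-[c:1]2[c:3](Cl)[n:7][n:8](-c3ccccc3)[cH:4]2)c1`, the new bonds are C3-C1 and N8-C4. Here the carbon with the fluorinated ring is joined to the carbon with the chlorine. Each drawn product is a ring of five atoms, in which C3 keeps its chlorine, N8 keeps its phenyl ring and neither N7 nor N8 carries a formal charge. The two products differ only in where the fluorinated ring stands.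

To follow the bonds along each path we need one convention: charges are IAO charges and bond orders are Wiberg bond orders in the IAO basis, at B3LYP-D3(BJ)/def2-SVP. With that in hand, three questions are open. How far have the new bonds come at each transition state? How high is each barrier? And what differs between the two transition states?

Take the substituted carbon at nitrogen path, where the reacting atoms form a ring of five atoms at the saddle point. Here C3-C4 has made 15% of its change in bond order at the transition state of the substituted carbon at nitrogen path, and N8-C1 has made 7% of its change in bond order.

The rival path has a ring of five reacting atoms as well. There C3-C1 has made 15% of its change in bond order at the transition state of the substituted carbon at carbon path, and N8-C4 has made 13% of its change in bond order. How do those two bonds stand against each other? At the transition state of the substituted carbon at carbon path, C3-C1 and N8-C4 are about equally far along. And where do the saddle points lie on the way to the products? The transition state is early in both paths.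

Now we can turn to the energies. For these, the level is ωB97M-V/def2-TZVP//B3LYP-D3(BJ)/def2-SVP in the gas phase and the energies are given in electronic energy, unless something else is named; a barrier is counted from the separated molecules. Setting the two paths side by side, from the substituted carbon at carbon path to the substituted carbon at nitrogen path the barrier in electronic energy above the separated molecules at ωB97M-V/def2-TZVP//B3LYP-D3(BJ)/def2-SVP in the gas phase goes down by 3.2 kcal/mol, from 5.3 kcal/mol to 2.1 kcal/mol. The substituted carbon at nitrogen path is favoured over the substituted carbon at carbon path, of the paths computed.

What about the two products, which hold the same atoms in different places? The reaction energy in electronic energy between the separate, relaxed molecules of the two sides at ωB97M-V/def2-TZVP//B3LYP-D3(BJ)/def2-SVP in the gas phase on the substituted carbon at carbon path, -116.2 kcal/mol, and that on the substituted carbon at nitrogen path, -116.2 kcal/mol, are about the same.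

Next come the charges at the saddle points, beginning with the atoms of the chlorinated molecule. The two paths are about the same in the charge on C3 and the charge on N8, all at the transition state. That leaves the two carbons of the former triple bond to inspect. The calculation has a charge of -0.21 e on C4 at the transition state of the substituted carbon at nitrogen path beside a charge of -0.03 e on C1. The rival path shows a charge of -0.19 e on C4 at the transition state of the substituted carbon at carbon path beside a charge of -0.04 e on C1.

And the barriers at the level used for the geometries? The barrier in electronic energy above the separated molecules at B3LYP-D3(BJ)/def2-SVP in the gas phase on the substituted carbon at carbon path, 1.7 kcal/mol, is higher than that on the substituted carbon at nitrogen path, -3.1 kcal/mol.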